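`Clc1ccc([S@+:5]([CH2-:6])[CH2:1][CH3:8])cc1`

Sulfur S5 bears a formal positive charge and three carbon groups: a chlorinated aryl ring, an ethyl chain and the methylene carbon C6, which carries a formal negative charge. The ethyl chain is joined to S5 through C1, and its methyl end C8 carries H8. On the ring, chlorine stands para to sulfur. The step as drawn is `Clc1ccc([S@+:5]([CH2-:6])[CH2:1][CH3:8])cc1>>Clc1ccc([S:5][CH3:6])cc1.[CH2:1]=[CH2:8]`. As drawn, from left to right, this step is an alpha',beta elimination of a free sulfonium ylide over five centres, the ylide carbon taking the beta hydrogen, giving an alkene and a sulfide. The bond H8-C6 forms, H8-C8 breaks and C1-S5 breaks, while C8-C1 rises to a double bond.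

The forecaster reasoned that the ylide carbon was a strong base in the gas phase and that the hydrogens on C8 were only weakly acidic. The forecaster expected a fairly late hydrogen transfer with considerable stretching of C1-S5. The forecaster reasoned that neutralising a charge-separated ylide in the gas phase would be strongly favourable. The reaction should therefore be clearly downhill.

For the numbers ahead, unless the sentence names something else, read every energy as electronic energy at ωB97M-V/def2-TZVP on geometries from B3LYP-D3(BJ)/def2-SVP in the gas phase and every barrier as measured from the reactant at its lowest located minimum. The calculation finds a barrier of 20.5 kcal/mol at ωB97M-V/def2-TZVP//B3LYP-D3(BJ)/def2-SVP in the gas phase, in electronic energy, above the reactant at its lowest located minimum. The blind forecast of 25.0 kcal/mol for the barrier in electronic energy above the reactant at its lowest located minimum at ωB97M-V/def2-TZVP//B3LYP-D3(BJ)/def2-SVP in the gas phase came out 4.5 kcal/mol too high.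

This is one saddle point, and its barrier can be quoted in several kinds of energy. The next kind yields a barrier of 18.2 kcal/mol at ωB97M-V/def2-TZVP//B3LYP-D3(BJ)/def2-SVP in the gas phase, in electronic energy with zero-point energy, above the reactant at its lowest located minimum. The enthalpy of activation is the heat content of the saddle point minus that of the reactant, with vibrational and thermal energy included. Here the climb comes to a barrier of 17.8 kcal/mol at ωB97M-V/def2-TZVP//B3LYP-D3(BJ)/def2-SVP in the gas phase, in enthalpy, above the reactant at its lowest located minimum. The step then has a barrier of 18.5 kcal/mol at ωB97M-V/def2-TZVP//B3LYP-D3(BJ)/def2-SVP in the gas phase, in free energy (harmonic, 1 atm), above the reactant at its lowest located minimum.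

The geometries can also stay fixed while the method changes: the barrier in electronic energy above the reactant at its lowest located minimum in the gas phase, always with the saddle point and the minima on both sides as optimised at B3LYP-D3(BJ)/def2-SVP, comes to 11.9 kcal/mol at B3LYP-D3(BJ)/def2-SVP, 16.6 kcal/mol at M06-2X/6-31G(d), 13.4 kcal/mol at PBE0-D3(BJ)/def2-SVP, 16.2 kcal/mol at ωB97X-D/def2-SVP and 20.5 kcal/mol at ωB97M-V/def2-TZVP.

Continuum media complete the comparison. Going from the gas phase to a conductor-like polarizable continuum model of acetonitrile at B3LYP-D3(BJ)/def2-SVP, in electronic energy, raises the barrier, counted from the reactant at its lowest located minimum, by 1.5 kcal/mol. For the second medium, going from the gas phase to a conductor-like polarizable continuum model of toluene at B3LYP-D3(BJ)/def2-SVP, in electronic energy, moves the barrier, counted from the reactant at its lowest located minimum, by 0.8 kcal/mol: the two values count as about the same.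

What remains is where the step leads. The step has a reaction energy of -29.7 kcal/mol at ωB97M-V/def2-TZVP//B3LYP-D3(BJ)/def2-SVP in the gas phase, in electronic energy, between the minima at the two ends of the path. Separation of the products brings a reaction energy of -26.5 kcal/mol at ωB97M-V/def2-TZVP//B3LYP-D3(BJ)/def2-SVP in the gas phase, in electronic energy, between the separate, relaxed molecules of the two sides. The blind forecast of -31.0 kcal/mol for the reaction energy in electronic energy between the separate, relaxed molecules of the two sides at ωB97M-V/def2-TZVP//B3LYP-D3(BJ)/def2-SVP in the gas phase came out 4.5 kcal/mol too low.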